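One bond has to be made and one has to be broken in `COC(=O)C[C:2]1=[CH:7][CH:5]=[CH:9][C@:1]1(C)[CH:8]=O>>COC(=O)C[C@@:2]1([CH:8]=O)[CH:7]=[CH:5][CH:9]=[C:1]1C`: C8-C2 forms and C8-C1 breaks. C8 is the formyl carbon, so the aldehyde group leaves C1 and ends up on C2, its neighbour in the ring. Go through the starting material atom by atom. The ring has five carbons, in the order C1, C2, C7, C5, C9, and it is a cyclopentadiene. As drawn, its two double bonds are C2-C7 and C5-C9. C1 is the saturated ring carbon: it holds the methyl group and the formyl group, and it sits between C9 and C2. With four different groups on it, C1 is a stereocentre. C2 carries the side chain, a methylene group attached to the methyl ester. C7, C5 and C9 each carry one hydrogen.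

Now the product, `COC(=O)C[C@@:2]1([CH:8]=O)[CH:7]=[CH:5][CH:9]=[C:1]1C`. The ring still has five carbons, but the saturated position has moved by one atom. C2 now holds the formyl group and the ester side chain, and it is the stereocentre. C1 still holds its methyl group and has become part of the diene. The double bonds must rearrange to make this possible. C1-C9 rises to a double bond, and C7-C5 rises to a double bond. C2-C7 drops to a single bond, and C5-C9 drops to a single bond. The ester side chain stays on C2 and the methyl group stays on C1. The formyl group arrives whole, with its carbon-oxygen double bond as drawn on both sides. Nothing enters and nothing leaves, so the product is an isomer of the starting material. How high is the pass that C8 has to cross on its way from C1 to C2?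

Each number in a solvent rests on single points at the gas-phase geometries, in electronic energy at B3LYP-D3(BJ)/def2-SVP, and is set against the gas phase; the barrier is counted from the minimum at the reactant end of the path; up to 0.5 kcal/mol counts as about the same. The calculation finds a barrier of 12.5 kcal/mol in the gas phase for this passage of C8 from C1 to C2. For acetonitrile, the conductor-like model raises the barrier by 0.5 kcal/mol; SMD raises it by 0.5 kcal/mol: both count as about the same as in the gas phase. For toluene, the conductor-like model raises the barrier by 0.3 kcal/mol; SMD raises it by 0.2 kcal/mol: both count as about the same as in the gas phase. Acetonitrile and toluene leave the barrier about where the other does, 0.2 kcal/mol apart, both in the conductor-like model. Charges are IAO charges. As drawn, the labelled atoms are the ring carbons C1, C2, C5, C7 and C9 and the formyl carbon C8; at them C8-C2 forms, C8-C1 breaks, C1-C9 and C7-C5 rise to double bonds, and C2-C7 and C5-C9 drop to single bonds. At the transition state the labelled atoms bear about as much charge, signs aside, as at the reactant end of the path. Of every 100 steps computed alike whose labelled atoms bear about as much charge, signs aside, at the transition state, acetonitrile in the conductor-like model lowers the barrier in 46, leaves it about the same in 36 and raises it in 18: this step is one of the 36 with about the same barrier; in SMD acetonitrile leaves this step's barrier about the same.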